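What has to happen to the bonds in `F[C:9](=[CH2:8])[CH:7]=[O:4].CCO[CH:3]=[CH2:2]>>CCO[C@@H:3]1[CH2:8][C:9](F)=[CH:7][O:4][CH2:2]1`, and what barrier does the calculation give for this step?

Two bonds have to be made, C8-C3 and O4-C2; no bond is lost outright, and four others change order. As drawn, from left to right, this step is a hetero-Diels-Alder reaction of a heterodiene with an alkene.

Take the heterodiene, `[CH2:8]=[C:9](F)[CH:7]=[O:4]`, from end to end. Its four reacting atoms run C8, C9, C7, O4. C8 is a methylene end, double-bonded to C9. C9 bears the fluorine and is singly bonded to C7. C7 carries one hydrogen and is the carbon of the aldehyde group, double-bonded to O4. The alkene, `[CH2:2]=[CH:3]OCC`, is ethyl vinyl ether. Its two reacting atoms are C3, which bears the ethoxy group and one hydrogen, and C2, a methylene end.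

The new bonds join the ends of the two molecules: the methylene carbon C8 bonds to the ethoxy-bearing carbon C3, and the oxygen O4 bonds to the methylene carbon C2. Each of the three double bonds of the reactants gives way: C8-C9 drops to a single bond, C7-O4 drops to a single bond, and C3-C2 drops to a single bond. C9-C7 rises to a double bond. At the saddle point the six reacting atoms form a ring, and the transition state is endo.

The product, `CCO[C@H:3]1[CH2:2][O:4][CH:7]=[C:9](F)[CH2:8]1`, holds a new six-membered ring of five carbons and the oxygen O4. Its one double bond, C9-C7, has the fluorine on C9 and the ring oxygen on C7, and C3 is a stereocentre bearing the ethoxy group.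

Barriers from the separated molecules, in electronic energy, in the gas phase, on geometries optimised at B3LYP-D3(BJ)/def2-SVP. Between B3LYP-D3(BJ)/def2-SVP and ωB97M-V/def2-TZVP this step's barrier moves by +7.8 kcal/mol: from 24.8 kcal/mol to 32.6 kcal/mol. The 153 steps of its class computed alike show +7.1 kcal/mol in the median for that change, eight of ten between +6.2 kcal/mol and +8.0 kcal/mol: this step lies inside that span. Add the class's median to a barrier at B3LYP-D3(BJ)/def2-SVP: in eight of ten or more of these steps the sum lay within 0.9 kcal/mol of the barrier at ωB97M-V/def2-TZVP; on a next step of the class allow for as much. This step's own sum, 31.9 kcal/mol, misses its barrier at ωB97M-V/def2-TZVP by 0.7 kcal/mol: within the allowance.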